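The phenyl member is drawn as `C=C[C:5]#[N+:6][O-:2].CN(c1ccccc1)[C:7]#[N:4]>>C=C[c:5]1[n:6][o:2][c:7](N(C)c2ccccc2)[n:4]1`, the ethyl member as `C=C[C:5]#[N+:6][O-:2].CCN(C)[C:7]#[N:4]>>C=C[c:5]1[n:6][o:2][c:7](N(C)CC)[n:4]1`.

Read from left to right, both reactions drawn here are of one class: each is a 1,3-dipolar cycloaddition of a nitrile oxide to a cyano group.

In both the phenyl member and the ethyl member the nitrile oxide is the same molecule, `C=C[C:5]#[N+:6][O-:2]`: C5 carries a vinyl group and is triply bonded to N6, which bears a positive formal charge and is singly bonded to O2, which bears a negative one. The second reactant in both holds a cyano group, C7 triply bonded to N4, with C7 attached to a tertiary amine nitrogen that carries a methyl group. Two bonds form in each reaction, C5-N4 and O2-C7, and no bond is drawn as breaking. The bonds C5-N6 and N4-C7, drawn triple in the reactants, stand in the product as ring bonds. That ring has five atoms, running C5, N6, O2, C7, N4 and closing back on C5, and the formal charges of the nitrile oxide are gone from it. The one group that is changed is the third substituent on the amine nitrogen: a phenyl ring in the phenyl member, an ethyl group in the ethyl member. It is attached to no atom that acquires a new bond; the amine nitrogen stands between it and C7, where O2-C7 forms. Each product is an oxadiazole with the vinyl group on C5 and the amine nitrogen on C7, and that nitrogen keeps its methyl group and the varied group: `C=Cc1noc(N(C)c2ccccc2)n1` for the phenyl member and `C=Cc1noc(N(C)CC)n1` for the ethyl member.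

A barrier means, for both members, the height above the separated molecules; the barriers are given at B3LYP-D3(BJ)/def2-SVP, in the gas phase, all of them; a gap is called only where it is larger than 1.0 kcal/mol; both kinds of energy are computed on one set of geometries, optimised at B3LYP-D3(BJ)/def2-SVP, with the harmonic frequencies from there; a free energy here means 298.15 K and an ideal gas at 1 atm for every molecule; two freely moving molecules have become one body at the saddle point, which trades translation and rotation for vibration, and the free energy counts this trade where the electronic energy does not. In electronic energy the barrier is 7.4 kcal/mol for the phenyl member and 6.0 kcal/mol for the ethyl member, a gap of 1.4 kcal/mol with the ethyl member as the lower. The phenyl member's barrier stands at 20.8 kcal/mol and the ethyl member's at 19.3 kcal/mol in free energy; between the two lies a gap of 1.5 kcal/mol, the ethyl member being the lower. Going from electronic energy to free energy, the barrier of the phenyl member moves by +13.4 kcal/mol, that of the ethyl member by +13.3 kcal/mol; taken as the ethyl member's barrier less the phenyl member's, the gap is -1.4 kcal/mol in electronic energy and -1.5 kcal/mol in free energy, a move of 0.1 kcal/mol. Among 60 counted pairs that 45 reactions of the class form, a gap moves by 0.7 kcal/mol in the median where a barrier moves by 12.4 kcal/mol (sizes alone), and by 1.2 kcal/mol or less in eight pairs of ten; the order that is called in electronic energy, in 44 pairs, stands in free energy in 36, is turned round in none and is too close to call in 8; this pair is among those counted. For a further pair of this class, the estimate of the gap in free energy is the gap in electronic energy, to within 1.2 kcal/mol in eight cases of ten; a single barrier is another matter: its median move, 12.4 kcal/mol, is at least twice the gap's, 0.7 kcal/mol; what is counted is what the change of the kind of energy does to a pair's gap, not the error of the harmonic treatment. Here the gap moves by 0.1 kcal/mol, which is within the allowance of 1.2 kcal/mol; the order of the two holds, with the ethyl member the lower in electronic energy as in free energy.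

How often such an estimate holds was counted on some computed cases of the class; for further cases it may hold less often.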